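`[H]/N=[C:6](\C[CH:1]=[O:4])[C:9](=O)[OH:8]`

Reading the drawing: C6 is an imine carbon whose nitrogen carries one hydrogen, and it holds the carboxylic acid carbon C9 and a methylene joined to the aldehyde carbon C1: `[H]/N=[C:6](\C[CH:1]=[O:4])[C:9](=O)[OH:8]>>[H]/N=[C:6]1\C[CH:1]1[OH:4].O=[C:9]=[O:8]`. This step is classed by the bonds that change in it: a carbon-carbon bond forms, a hydrogen-oxygen bond forms, a carbon-carbon bond breaks, a hydrogen-oxygen bond breaks, a carbon-oxygen single bond becomes a double bond and a carbon-oxygen double bond becomes a single bond; the other members are steps that start from one molecule, taken from two public data sets and computed anew, that share this pattern. The class takes in which changing bonds share an atom and leaves out all else in a structure; in size the members go up to 10 non-hydrogen atoms. The reactant is one open-chain molecule with a backbone of four carbons, C9, C6, the methylene and C1, and the imine nitrogen sits on C6. O8 is the hydroxyl oxygen of the acid and carries H8, while the acid's carbonyl oxygen on C9 has no label. O4 is the aldehyde oxygen, and C1 carries one hydrogen of its own. C9-C6 breaks, and C9 leaves with its two oxygens as carbon dioxide, in which C9-O8 rises to a double bond. O8-H8 breaks and O4-H8 forms, which hands H8 from the acid oxygen to the aldehyde oxygen. C1-O4 drops to a single bond, and C6-C1 forms. At the saddle point the reacting atoms C9, C6, C1, O4, H8 and O8 make a ring of six atoms. New in the product `[H]/N=[C:6]1\C[CH:1]1[OH:4]` is a three-membered carbon ring of C6, C1 and the methylene, with the imine carbon C6 as a ring member and a hydroxyl group on C1. Gas phase, electronic energies, barriers from the minimum at the reactant end of the path; the geometries come from B3LYP-D3(BJ)/def2-SVP. Between B3LYP-D3(BJ)/def2-SVP and ωB97M-V/def2-TZVP this step's barrier moves by +4.1 kcal/mol: from 68.2 kcal/mol to 72.3 kcal/mol. In its class, 178 steps computed alike, the same change comes to +4.3 kcal/mol in the median and to between +1.9 kcal/mol and +7.0 kcal/mol in eight of ten: this step lies inside that span. The barrier at ωB97M-V/def2-TZVP of a next step computed alike is estimated by its barrier at B3LYP-D3(BJ)/def2-SVP with the class's median added, give or take 2.7 kcal/mol: the sum lay that near in eight of ten or more of the steps counted. With nothing added this step's barriers at B3LYP-D3(BJ)/def2-SVP and at ωB97M-V/def2-TZVP lie 4.1 kcal/mol apart; with the median added the sum reads 72.5 kcal/mol and misses by 0.2 kcal/mol: within the allowance. This step belongs to the 178 steps counted.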